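`[H]/N=[C:2](\[NH-:5])[N@+:6](C)(N)[CH:4]=C`

Three nitrogen atoms surround C2 in the step `[H]/N=[C:2](\[NH-:5])[N@+:6](C)(N)[CH:4]=C>>[H]/N=[C:2](\[NH:5][CH:4]=C)[N:6](C)N`. The steps of its class are taken from two public data sets and computed anew: those in which the same pattern of bonds between the same elements forms, breaks and changes in order. In the reactant, C2 bears a doubly bonded imine nitrogen with its hydrogen, the anionic nitrogen N5 and the cationic nitrogen N6. N5 carries one hydrogen and the negative formal charge. N6 carries the positive formal charge and four substituents: C2, a methyl group, an amino group and a vinyl group attached through C4. These four substituents are all different, and N6 is drawn as a stereocentre. C4 bears one hydrogen and is doubly bonded to an unlabelled methylene end. The reactant is neutral overall, with two formal charges of opposite sign, one on each of the two nitrogens singly bonded to C2. N5 and N6 have C2 between them, so the vinyl group on N6 stands within reach of N5 through that one atom. In this step N5-C4 forms and N6-C4 breaks, and the vinyl group passes from N6 to N5. N5-C2 and N6-C2 are drawn as single bonds on both sides of the arrow. The double bond from C4 to the methylene end is also drawn on both sides. At the saddle point, N5, C2, N6 and C4 form a ring of four atoms. What is new in the product is the N5-C4 bond: N5 is now neutral and bears C2, its hydrogen and the vinyl group, while N6 is neutral and bears C2, the methyl group and the amino group.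
Gas phase, electronic energies, barriers from the minimum at the reactant end of the path; the geometries come from B3LYP-D3(BJ)/def2-SVP. The barrier of this step: 26.9 kcal/mol at B3LYP/def2-SVP; 27.6 kcal/mol at B3LYP-D3(BJ)/def2-SVP; the move, +0.7 kcal/mol. Among the 59 steps of its class computed alike the median move is +0.3 kcal/mol; between -0.6 kcal/mol and +0.7 kcal/mol lie eight of ten: this step lies at the upper edge of that span. The class's median move, +0.3 kcal/mol, is small: what counts on a next step of this class computed alike is the allowance: the barrier at B3LYP/def2-SVP with the median added came within 0.9 kcal/mol of the barrier at B3LYP-D3(BJ)/def2-SVP in eight of ten or more of these steps. On this step itself 26.9 kcal/mol with the median added gives 27.2 kcal/mol, 0.4 kcal/mol from the 27.6 kcal/mol at B3LYP-D3(BJ)/def2-SVP: within that allowance; taken as it is, the barrier at B3LYP/def2-SVP misses that at B3LYP-D3(BJ)/def2-SVP by 0.7 kcal/mol; this step is itself among the 59 steps counted.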